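The three-nitrogen chain of `CC[N-:1]/[N+:6](C)=[N:7]/C` carries a substituent on every atom: N1 bears an ethyl group and the formal negative charge, the central N6 bears a methyl group and the formal positive charge, and N7, joined to N6 by a double bond, bears a second methyl group. In `FC(F)(F)[C:8]#[CH:4]` the two carbon atoms of the triple bond carry different groups: C8 bears the trifluoromethyl group, and C4 bears a hydrogen atom. The drawing pairs the ends of the nitrogen chain, N1 and N7, with these two carbon atoms: `CC[N-:1]/[N+:6](C)=[N:7]/C.FC(F)(F)[C:8]#[CH:4]>>CC[N:1]1[N:6](C)[N:7](C)[C:8](C(F)(F)F)=[CH:4]1`. The step drawn here, read from left to right, is a 1,3-dipolar cycloaddition of an azimine to an alkyne.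

Two bonds form, N7-C8 and N1-C4, so the ends of the chain are tied to the two carbon atoms and a ring of five atoms closes: N1, N6, N7, C8 and C4. N7-N6 drops to a single bond. C8-C4, drawn as a triple bond in the alkyne, is a double bond in the ring. The ring as drawn carries no formal charges. Its two methyl groups stand on the neighbouring atoms N6 and N7, the trifluoromethyl group stands on C8 next to N7, and the ethyl group stands on N1 next to C4. The drawing leaves open where along the path the transition state lies, how far the new bonds have come there and how high the energy stands.

What follows is electronic energy at B3LYP-D3(BJ)/def2-SVP in the gas phase wherever nothing else is named, with each barrier counted from the complex of the two partners. In addition, by bond order is meant the Wiberg bond order in the IAO basis. Along the path the bonds change in one stage. Where does the transition state lie? The transition state lies at 42% of the stretch of the path in which the bonds change, and judged by how far the bond changes have come, the transition state is early. How far have N7-C8 and N1-C4 come at the transition state? 42% into the stretch of the path in which the bonds change, the electronic energy at B3LYP-D3(BJ)/def2-SVP in the gas phase stands at 8.7 kcal/mol above the complex of the two partners; N7-C8 is 2.32 Å long (bond order 0.24), N1-C4 is 2.08 Å long (0.35). How high is the climb to the transition state? The calculation puts it at an 8.7 kcal/mol barrier in electronic energy above the complex of the two partners at B3LYP-D3(BJ)/def2-SVP in the gas phase. Beside it stands an 11.1 kcal/mol barrier in electronic energy above the complex of the two partners at ωB97M-V/def2-TZVP//B3LYP-D3(BJ)/def2-SVP in the gas phase.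

Then the bonds to look at are again N7-C8 and N1-C4: 100% into the stretch of the path in which the bonds change, the electronic energy at B3LYP-D3(BJ)/def2-SVP in the gas phase stands at 37.4 kcal/mol below the complex of the two partners; N7-C8 is 1.58 Å long (bond order 0.95), N1-C4 is 1.43 Å long (1.11). At 100% of that stretch the path is not yet at its end: the energy there lies 17.9 kcal/mol above the minimum at the product end of the path. The calculation gives a -55.3 kcal/mol reaction energy in electronic energy between the minima at the two ends of the path at B3LYP-D3(BJ)/def2-SVP in the gas phase.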